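I start where the forecaster started. The forecaster saw the structures, the bonds that change, the level and the medium. It saw no number from the calculation. So I begin with the drawing too.

The step on the page is `CC/[CH:6]=[N+:2](/C)[CH2-:7].CO[C:9](C)=[CH2:8]>>CC[C@@H:6]1[N:2](C)[CH2:7][C@:9](C)(OC)[CH2:8]1`. The step drawn here, read from left to right, is a 1,3-dipolar cycloaddition of an azomethine ylide to an alkene. Partner A is `[CH2-:7]/[N+:2](C)=[CH:6]\CC`, which bears N2, C6 and C7, and partner B is `[CH2:8]=[C:9](C)OC`, which bears C8 and C9.

I read the atoms one by one. N2 carries a methyl group. C6 carries an ethyl group. C7 is a bare methylene. On the other side, C8 is a bare methylene, and C9 carries a methyl and a methoxy group. Two bonds must form, C6-C8 and C7-C9. The drawn product has a five-membered ring made of N2, C6, C8, C9 and C7.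

Now the forecaster's reasoning. The forecaster reasoned that a ylide with no electron-withdrawing group on either end would be high in energy and strongly nucleophilic. It reasoned that the methoxy group would concentrate density on C8. The forecaster expected the best orbital match between C8 and C6. It expected C6-C8 to lead and to be the shorter forming bond. The forecaster argued that C7-C9 would lag. C9 would be turning into a quaternary centre, and the polarization should place less bonding there early on. The forecaster reasoned that a strongly exothermic addition of this dipole would pass through an early transition state. The forecaster reasoned that the reactivity of this pairing would decide the height of the barrier.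

Now I open the calculation. Lengths come first, one bond at a time.

The optimised structure has a C6-C8 distance of 2.39 Å at the transition state. The forecast of 2.20 Å for C6-C8 turned out 0.19 Å too short.

The other new bond stands at a C7-C9 distance of 2.55 Å. The forecast of 2.50 Å for C7-C9 turned out 0.05 Å too short, which counts as a hit.

I set the two side by side. C6-C8 at the transition state, 2.39 Å, is shorter than C7-C9, 2.55 Å. For scale, the product end of the path has a C6-C8 distance of 1.54 Å at the product end of the path and a C7-C9 distance of 1.57 Å.

Lengths alone leave me wanting a second yardstick. Here it is: by bond order is meant the Wiberg bond order in the IAO basis, by charge the IAO charge, at B3LYP-D3(BJ)/def2-SVP.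

How far have the bonds come? The new bonds show C6-C8 with a bond order of 0.27 at the transition state and C7-C9 with a bond order of 0.24. The old bonds count as well. I find C6-N2 with a bond order of 1.33, C7-N2 with a bond order of 1.27 and C8-C9 with a bond order of 1.58. Along the path the bonds change in one stage. The two forming bonds have made 25% of their change in bond order on average at the transition state. I also note a synchronicity of 0.95 at the transition state. The blind forecast that the transition state would be early holds: this is an early transition state.

What about the electrons? Partner A has given up 0.10 e of charge at the transition state, and partner B has taken up 0.10 e of charge at the transition state. The frontier orbitals come next. The gap from the HOMO of partner B to the LUMO of partner A at B3LYP-D3(BJ)/def2-SVP, 6.1 eV, is larger than the gap from the HOMO of partner A to the LUMO of partner B at B3LYP-D3(BJ)/def2-SVP, 4.9 eV.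

That brings me to the energies, and I fix their setting once. The setting, unless another is named: electronic energy, ωB97X-D/def2-TZVP//B3LYP-D3(BJ)/def2-SVP, the gas phase, with a barrier measured from the separated molecules.

What does it cost to bring each partner into shape? The electronic distortion energy of partner A at B3LYP-D3(BJ)/def2-SVP in the gas phase, 8.8 kcal/mol, is smaller than that of partner B, 11.8 kcal/mol. Against that cost stands an electronic interaction energy of -15.5 kcal/mol between the two distorted partners at the transition state at B3LYP-D3(BJ)/def2-SVP in the gas phase.

Then the whole step, from one end to the other. It carries a -62.8 kcal/mol reaction energy in electronic energy between the separate, relaxed molecules of the two sides at ωB97X-D/def2-TZVP//B3LYP-D3(BJ)/def2-SVP in the gas phase.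

One question remains, the height of the climb. The functional of the geometry gives a 5.2 kcal/mol barrier in electronic energy above the separated molecules at B3LYP-D3(BJ)/def2-SVP in the gas phase. The figure I commit to is a 10.7 kcal/mol barrier in electronic energy above the separated molecules at ωB97X-D/def2-TZVP//B3LYP-D3(BJ)/def2-SVP in the gas phase. The blind forecast of 12.0 kcal/mol for the barrier in electronic energy above the separated molecules at ωB97X-D/def2-TZVP//B3LYP-D3(BJ)/def2-SVP in the gas phase turned out 1.3 kcal/mol too high, which counts as a hit.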